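The step as drawn is `C[C:7](=[CH2:2])[CH2:5][S@@:8](C)=[N:1]C(=O)C1OCCO1>>C[C:7]([CH2:2][N:1](C(=O)C1OCCO1)[S:8]C)=[CH2:5]`. As drawn, from left to right, this step is a [2,3] rearrangement of an allyl sulfilimine to an N-allyl sulfenamide.

The left-hand molecule is the sulfilimine. S8 has three neighbours: a methyl group, the methylene carbon C5 and N1, and it is drawn with a set configuration. C5 links S8 to C7. C7 bears a methyl group and is double-bonded to the methylene end C2. N1 has two neighbours on this side, S8 and an acyl group. That acyl group is a carbonyl carbon whose other partner is the ring carbon between the two oxygens of a five-membered ring.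

The right-hand molecule is the sulfenamide. N1 has three neighbours here: C2, S8 and the same acyl group. S8 has two, N1 and its methyl group, and it is drawn with no set configuration. C2-N1 is the new bond, and C5-S8 is lost. C7-C5 rises to a double bond, and C2-C7 and N1-S8 each drop to a single bond. C5 is the methylene end on this side, and C2 is a methylene group between N1 and C7.

Reaction energies are differences between the reactant and the product, each at its lowest located minimum; the comparison is of electronic energies in the gas phase; the geometries come from B3LYP-D3(BJ)/def2-SVP and stay the same at both levels. For this step the calculation gives a reaction energy of -27.5 kcal/mol at B3LYP-D3(BJ)/def2-SVP and of -17.3 kcal/mol at B3LYP-D3(BJ)/def2-TZVP: a shift of +10.2 kcal/mol. Over 70 counted steps of this class, shifts run from +7.9 kcal/mol to +9.6 kcal/mol in eight cases of ten, with a median of +8.7 kcal/mol; this step is among those counted and lies over that span. For a further step of this class, its reaction energy at B3LYP-D3(BJ)/def2-SVP plus 8.7 kcal/mol stands for the one at B3LYP-D3(BJ)/def2-TZVP, allowing 0.9 kcal/mol, that span's farthest reach from its median; what the margin covers is the shift's spread among the counted steps, not the error of either level. This step by the rule: -27.5 kcal/mol plus 8.7 kcal/mol comes to -18.8 kcal/mol, where B3LYP-D3(BJ)/def2-TZVP gives -17.3 kcal/mol, a gap of 1.5 kcal/mol, outside the margin; if the 8.7 kcal/mol is left out, the gap comes to 10.2 kcal/mol.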